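As drawn, `FC(F)(F)[C:9]([CH2:7][O:8][CH:6]=[CH2:4])=[CH2:5]` is an ether in which O8 links a vinyl group, C6 and C4, to the methylene C7. C7 is attached to C9, and C9 bears both the trifluoromethyl group and the terminal methylene C5. In the product `FC(F)(F)[C:9](=[CH2:7])[CH2:5][CH2:4][CH:6]=[O:8]` the C4-C5 bond forms and the O8-C7 bond breaks. C6-O8 rises to a double bond and C7-C9 rises to a double bond. C4-C6 drops to a single bond and C9-C5 drops to a single bond. The reacting atoms form a ring of six atoms at the transition state, and its shape is a boat.

The forecaster reasoned that the chair form of the unsubstituted parent would set the baseline for the barrier. It expected the boat shape to add to that baseline. The forecaster thought that the trifluoromethyl group on C9 would add a further small penalty. For the reaction energy, the forecaster argued that exchanging the enol ether for a carbonyl group and a new carbon-carbon single bond should release energy.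

A convention comes before any value: energies are given in electronic energy at ωB97M-V/def2-TZVP//B3LYP-D3(BJ)/def2-SVP in the gas phase, unless something else is named, and a barrier is counted from the reactant at its lowest located minimum. The saddle point stands at a barrier in electronic energy above the reactant at its lowest located minimum at ωB97M-V/def2-TZVP//B3LYP-D3(BJ)/def2-SVP in the gas phase that comes to 36.2 kcal/mol. On the height of the step, the blind forecast of 35.0 kcal/mol for the barrier in electronic energy above the reactant at its lowest located minimum at ωB97M-V/def2-TZVP//B3LYP-D3(BJ)/def2-SVP in the gas phase was 1.2 kcal/mol too low, which counts as a hit. The blind forecast of -18.0 kcal/mol for the reaction energy in electronic energy between the separate, relaxed molecules of the two sides at ωB97M-V/def2-TZVP//B3LYP-D3(BJ)/def2-SVP in the gas phase was exactly right, which counts as a hit.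

The same saddle point can be quoted in other kinds of energy. Zero-point energy is the opening correction: going from electronic energy to electronic energy with zero-point energy at B3LYP-D3(BJ)/def2-SVP in the gas phase lowers the barrier, counted from the reactant at its lowest located minimum, by 1.4 kcal/mol. For the thermal step, going from electronic energy to enthalpy at B3LYP-D3(BJ)/def2-SVP in the gas phase lowers the barrier, counted from the reactant at its lowest located minimum, by 1.8 kcal/mol. The free energy of activation is the difference in free energy between the transition state and the reactant, with thermal and entropic terms included at a stated standard state. With harmonic frequencies the calculation gives a barrier in free energy (harmonic, 1 atm) above the reactant at its lowest located minimum at ωB97M-V/def2-TZVP//B3LYP-D3(BJ)/def2-SVP in the gas phase that comes to 35.8 kcal/mol. Treating the low modes separately yields a barrier in free energy (low modes after Grimme, 1 atm) above the reactant at its lowest located minimum at ωB97M-V/def2-TZVP//B3LYP-D3(BJ)/def2-SVP in the gas phase that comes to 35.5 kcal/mol. At the other standard state the result is a barrier in free energy (low modes after Grimme, 1 M) above the reactant at its lowest located minimum at ωB97M-V/def2-TZVP//B3LYP-D3(BJ)/def2-SVP in the gas phase that comes to 35.5 kcal/mol.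

There remains the choice of level on fixed geometries: with the saddle point and the minima on both sides kept as optimised at B3LYP-D3(BJ)/def2-SVP, the barrier in electronic energy above the reactant at its lowest located minimum in the gas phase comes to 31.1 kcal/mol at B3LYP-D3(BJ)/def2-SVP, 30.2 kcal/mol at B3LYP-D3(BJ)/def2-TZVP, 33.7 kcal/mol at PBE0-D3(BJ)/def2-SVP, 35.7 kcal/mol at ωB97X-D/6-311+G(d,p) and 36.2 kcal/mol at ωB97M-V/def2-TZVP.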